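How do this azide and this alkene become a single ring, and how high is the barrier on the way there?

Let us take it slowly and begin at the reactant end of the path, with the two molecules exactly as they are drawn. Here is the reaction: `COC(=O)[N:9]=[N+:7]=[N-:5].CO/[CH:6]=[CH:8]/C>>COC(=O)[N:9]1[N:7]=[N:5][C@@H:6](OC)[C@@H:8]1C`. As drawn, from left to right, this step is a 1,3-dipolar cycloaddition of an azide to an alkene.

Look at the azide from its substituted end. N9 carries the methoxycarbonyl group and is joined to N7, and N7 is joined to the terminal atom N5. N7 bears a formal positive charge, N5 a formal negative one. In the alkene, C6 carries the methoxy group, C8 carries the methyl group, and the double bond joins the two. Now compare the two sides of the arrow. Two bonds form: N9-C8 is a new bond, and N5-C6 is a new bond. C8-C6 drops to a single bond. N9-N7 drops to a single bond. The drawn product holds a ring of five atoms. N9 keeps the methoxycarbonyl group in it, the methoxy group stays on C6 and the methyl group stays on C8.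

One convention for the numbers: the level is B3LYP-D3(BJ)/def2-SVP in the gas phase, the energies are given in electronic energy and a barrier is counted from the complex of the two partners, unless something else is named. By bond order is meant the Wiberg bond order in the IAO basis, by charge the IAO charge.

Now we walk along the path from the reactant end. Keep your eye on N9-C8 and N5-C6: at 26% of the stretch of the path in which the bonds change, the electronic energy at B3LYP-D3(BJ)/def2-SVP in the gas phase is 20.1 kcal/mol above the complex of the two partners, with N9-C8 at 2.30 Å (bond order 0.16), N5-C6 at 2.42 Å (0.17).

Where does the transition state lie? The transition state is reached at 42% of the stretch of the path in which the bonds change. The climb to it is a 21.9 kcal/mol barrier in electronic energy above the complex of the two partners at B3LYP-D3(BJ)/def2-SVP in the gas phase. On the same geometry, a second level of theory gives a 26.9 kcal/mol barrier in electronic energy above the complex of the two partners at ωB97M-V/def2-TZVP//B3LYP-D3(BJ)/def2-SVP in the gas phase.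

How far have the two new bonds come at the transition state? Early or late is judged here by the bond orders: on average the two forming bonds have come 32% of their way at the transition state (early under 40%, late over 60%), which makes it early; the place on the way, in per cent of the stretch, is a second measure. Which of the two, N5-C6 or N9-C8, has come further there? At the transition state, N5-C6 and N9-C8 are about equally far along.

Do N5-C6 and N9-C8 change one after the other, or side by side over the whole stretch? Along the path N5-C6 and N9-C8 change together. And where along the stretch does each reach the middle of its change? N9-C8 has made half of its change by 57% of the stretch of the path in which the bonds change, and N5-C6 has made half of its change by 55% of that stretch. Along the path the bonds change in one stage.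

Look once more at N9-C8 and N5-C6: at 98% of the stretch of the path in which the bonds change, the electronic energy at B3LYP-D3(BJ)/def2-SVP in the gas phase is 12.5 kcal/mol below the complex of the two partners, with N9-C8 at 1.60 Å (bond order 0.88), N5-C6 at 1.58 Å (0.90). The point at 98% of that stretch is not the path's end: its energy stands 10.6 kcal/mol above the minimum at the product end of the path. The step has a reaction energy that comes to -23.1 kcal/mol in electronic energy between the minima at the two ends of the path at B3LYP-D3(BJ)/def2-SVP in the gas phase.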